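`C[B:8](C)[CH2:1][C:5](C(F)(F)F)=[O:6]`

B8-O6 is the new bond that has to be made and B8-C1 is the bond that breaks, as this reaction is drawn: `C[B:8](C)[CH2:1][C:5](C(F)(F)F)=[O:6]>>C[B:8](C)[O:6][C:5](C(F)(F)F)=[CH2:1]`. The step drawn here, read from left to right, is a 1,3-shift of boron from carbon to oxygen in an alpha-boryl ketone.

The molecule on the left is a ketone. Its carbonyl carbon C5 has a double bond to O6, a single bond to a trifluoromethyl group and a single bond to the methylene carbon C1. C1 carries two hydrogens and is joined to B8. B8 bears two methyl groups, which gives boron three carbon neighbours on this side, and O6 has C5 as its one partner.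

The molecule on the right is a boron enolate. In the same step C1-C5 rises to a double bond and C5-O6 drops to a single bond. C1 is now a methylene end, with two hydrogens and a double bond to C5. O6 now bridges C5 and B8, and the neighbours of boron are O6 and the two methyl carbons. C5 carries the trifluoromethyl group, O6 and C1. Both molecules are drawn neutral, with no formal charge on any atom.

A reaction energy is the difference between the reactant and the product, each at its lowest located minimum; both levels are run on one set of geometries, from B3LYP-D3(BJ)/def2-SVP; the comparison is of electronic energies in the gas phase. At M06-2X/def2-TZVP this step's reaction energy is -21.4 kcal/mol; at ωB97M-V/def2-TZVP it is -18.8 kcal/mol; that is a shift of +2.6 kcal/mol. In this class, with 68 steps counted, the shift has its median at +2.8 kcal/mol; +2.5 kcal/mol to +3.6 kcal/mol holds eight of ten; this step is among those counted and lies inside that span. For a further step in this class, the reaction energy at ωB97M-V/def2-TZVP is estimated as the one at M06-2X/def2-TZVP plus 2.8 kcal/mol, give or take 0.8 kcal/mol, as far as that span reaches from the median; that margin is on the change of level alone. This step by the rule: -21.4 kcal/mol plus 2.8 kcal/mol comes to -18.6 kcal/mol; the value computed at ωB97M-V/def2-TZVP is -18.8 kcal/mol, a gap of 0.2 kcal/mol, inside the margin.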